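The forecaster thought first of a double swap across one carbon-carbon bond. Let us put the structures on the board and read them ourselves. The reactant is `C[C:4](C)([OH:5])[C@H:9](C)[O:8]O`, the product is `C[C:4](C)([O:8]O)[C@@H:9](C)[OH:5]`, and the product side is one molecule. In the reactant the hydroxyl oxygen O5 is bonded to C4, the carbon with two methyl groups, and O8, the inner oxygen of the hydroperoxy group, is bonded to C9, the carbon with one methyl group and one hydrogen. In the product the two oxygens have changed places. Four bonds change between the two pictures: C4-O8 forms, C9-O5 forms, C4-O5 breaks, C9-O8 breaks. The four reacting atoms make a ring of four atoms at the transition state.

Now the reasoning of somebody who has only these drawings. The forecaster reasoned that both old carbon-oxygen bonds would have to stretch before the new ones could give much back. It reasoned that neither oxygen would be a good enough leaving group to let one bond run on and relieve the other. The methyl groups were thought to help somewhat by steadying positive charge on the carbons, and the forecaster judged the two oxygen groups to be poor bridging partners. From all this the forecaster expected a costly exchange and named a barrier for it. The forecaster argued that the product would be close to a mirror of the reactant in its kinds of bonds, so that the exchange should be close to thermoneutral and the transition state should be central. For the two forming bonds it expected comparable partial lengths. The bond to C4 should, in the forecaster's view, be slightly longer than the one to C9, because C4 would carry positive charge more easily.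

We turn to the geometry at the saddle point. The calculation gives C4-O8 at 2.15 Å and C9-O5 at 1.92 Å and C4-O5 at 1.96 Å and C9-O8 at 2.04 Å at the transition state. For anything beyond lengths we need a convention: the charges are IAO charges and the bond orders are of Wiberg's kind, in the IAO basis, at B3LYP-D3(BJ)/def2-SVP on the data set's geometries. With that fixed, we ask how much of each bond is there. For the two forming bonds the calculation gives a C4-O8 bond order of 0.25 at the transition state and a C9-O5 bond order of 0.41. For the two breaking bonds it gives a C4-O5 bond order of 0.38 and a C9-O8 bond order of 0.31. On C4 and its two oxygens: C4-O5 is further along than C4-O8 at the transition state. On C9 and its two oxygens: C9-O8 is further along than C9-O5 at the transition state. Over the whole ring, on average the four forming and breaking bonds stand at 49% of their change in bond order at the transition state, and the calculation gives a synchronicity of 0.78 at the transition state. Where does the charge sit? The calculation puts C4 with a charge of 0.28 e at the transition state and C9 with a charge of 0.14 e. On the oxygens we find O5 with a charge of -0.64 e and O8 with a charge of -0.43 e.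

Next we ask how high this four-atom ring stands. A word on conventions before that: energies are given in electronic energy at B3LYP-D3/TZVP in the gas phase, unless something else is named, and a barrier is counted from the reactant as the data set optimised it on its own. The RGD1 data set reports no path followed from this saddle point at a DFT level; it assigned the saddle point to this reaction with a trained classifier; the energies, at B3LYP-D3/TZVP, are the set's own, and the bond orders and charges are ours, at B3LYP-D3(BJ)/def2-SVP on the set's geometries. For the forward direction the calculation gives a barrier of 71.3 kcal/mol in electronic energy at B3LYP-D3/TZVP in the gas phase (above the reactant as the data set optimised it on its own). Between the two sides it gives a 1.3 kcal/mol reaction energy in electronic energy at B3LYP-D3/TZVP in the gas phase (between the molecules of the two sides, each as the data set optimised it on its own). For the way back it gives a reverse barrier in electronic energy at B3LYP-D3/TZVP in the gas phase (above the product as the data set optimised it on its own) that comes to 69.9 kcal/mol.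

Now we go through the items one at a time. On the barrier: the blind forecast of 45.0 kcal/mol for the barrier in electronic energy at B3LYP-D3/TZVP in the gas phase (above the reactant as the data set optimised it on its own) lies 26.3 kcal/mol under the calculated value. On the position of the saddle point: the blind forecast that the transition state would be central holds: the saddle point is central. On the forming bond at C4: the blind forecast of 2.00 Å for C4-O8 at the transition state is 0.15 Å shorter than the calculated value and counts as a hit. On the forming bond at C9: the forecast of 1.92 Å for C9-O5 is exactly the calculated value and counts as a hit.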